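Which bonds change in `C[C:9]([CH3:2])=[CH:3]/[CH:8]=[N:4]/c1cccnc1>>C[C:9](=[CH2:2])/[CH:3]=[CH:8]\[NH:4]c1cccnc1`, and how high is the barrier of this step?

The bonds to make and break both involve H2: H2-N4 forms and H2-C2 breaks. The step drawn here, read from left to right, is a [1,5] sigmatropic shift of hydrogen from a methyl group, cis to the imine carbon and facing the lone pair of nitrogen, to the nitrogen of a 1-azadiene, giving a dienamine.

Take the reactant, `C[C:9]([CH3:2])=[CH:3]/[CH:8]=[N:4]/c1cccnc1`, along its chain. C9 carries two methyl groups, and C2 is the carbon of one of them, with H2 among its three hydrogens. C9 is double-bonded to C3, which bears one hydrogen and is joined by a single bond to C8. C8 bears one hydrogen as well and is double-bonded to N4, the imine nitrogen. N4 has no hydrogen in the reactant. Its other substituent is a pyridine ring, a six-membered ring with one ring nitrogen, attached through a carbon with one ring carbon between it and that nitrogen. Between C2, which gives up H2, and N4, which receives it, lie C9, C3 and C8. Along that chain C2-C9 rises to a double bond, C9-C3 drops to a single bond, C3-C8 rises to a double bond and C8-N4 drops to a single bond. The product, `[CH2:2]=[C:9](C)/[CH:3]=[CH:8]\[NH:4]c1cccnc1`, has C2 as a methylene end bearing two hydrogens, and N4 as an amine nitrogen bearing the former H2.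

The two barriers are taken from the reactant at its lowest located minimum; one level serves throughout, B3LYP-D3(BJ)/def2-SVP, for geometries and harmonic frequencies too; free energies are for an ideal gas at 1 atm, 298.15 K; in this class one molecule passes through the saddle point. The Gibbs free energy of activation is the electronic barrier plus the changes in zero-point energy and thermal enthalpy, plus the entropy term, which is minus the temperature times the change in entropy. This step has an electronic barrier of 25.4 kcal/mol; in free energy it stands at 23.4 kcal/mol: a correction of -2.0 kcal/mol. With 193 of the class's steps counted the median correction is -1.8 kcal/mol; four in five range from -2.2 kcal/mol to -1.2 kcal/mol; the step told here lies inside that range. A margin of 0.6 kcal/mol around the electronic barrier less 1.8 kcal/mol took in at least four in five of these steps: keep it for a further step. What the median correction gives here, 23.6 kcal/mol, misses the computed 23.4 kcal/mol by 0.2 kcal/mol: inside the margin.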